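The bonds that have to be made and broken are read off this reaction: `FC(F)(F)[C:4]([O:9][CH2:3][C:5](Cc1ccccc1)=[CH2:8])=[NH:2]>>FC(F)(F)[C:4](=[O:9])[NH:2][CH2:8][C:5](Cc1ccccc1)=[CH2:3]`. As drawn, from left to right, this step is a [3,3]-sigmatropic rearrangement of an allylic imidate to an amide (the Overman type). The bond to make is N2-C8, between the imidate nitrogen and the methylene end of the alkene, and the bond to break is O9-C3, between the imidate oxygen and the allylic carbon. The reactant is an imidate: C4 carries a trifluoromethyl group, a double bond to N2 and a single bond to O9. N2 bears one hydrogen. O9 is tied through C3 to C5, and C5 carries a benzyl group and a double bond to the methylene end C8. Along N2, C4, O9, C3, C5 and C8 the reactant is an open chain of six atoms with a double bond at each end. The product is an amide, and its nitrogen N2 is joined to C4 and C8. C4-O9 rises to a double bond, which is the amide carbonyl, and N2-C4 drops to a single bond. At the other end of the chain, C3-C5 rises to a double bond and C5-C8 drops to a single bond. C3 is the methylene end of the alkene in the product, and C8 is the methylene carbon between N2 and C5. C5 has no hydrogen on either side of the arrow.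

Both levels are run on one set of geometries, from B3LYP-D3(BJ)/def2-SVP; reaction energies are differences between the reactant and the product, each at its lowest located minimum; the comparison is of electronic energies in the gas phase. For this step the calculation gives a reaction energy of -21.2 kcal/mol at B3LYP-D3(BJ)/def2-SVP and of -18.9 kcal/mol at ωB97M-V/def2-TZVP: a shift of +2.3 kcal/mol. In this class, with 279 steps counted, the shift has a median of +2.6 kcal/mol, eight of ten from +0.6 kcal/mol to +4.7 kcal/mol; this step is among those counted and lies inside that span. As to a further step of the class, the class's rule gives that step's reaction energy at ωB97M-V/def2-TZVP as the one at B3LYP-D3(BJ)/def2-SVP plus 2.6 kcal/mol; 2.1 kcal/mol is the margin (how far that span reaches from its median); the margin is on the shift between the two levels alone, not on how accurate either level is. For this step the rule yields -21.2 kcal/mol plus 2.6 kcal/mol, that is -18.6 kcal/mol, against -18.9 kcal/mol at ωB97M-V/def2-TZVP; the difference, 0.3 kcal/mol, is inside the margin.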